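`CC(=O)c1ccc([C:1]2=[C:9](C#N)[C@H:4]3O[C@@H:5]2[CH:3]=[CH:6]3)cc1`

Look at the drawing before anything else, class. C1 carries a phenyl ring with an acetyl group in the para position, and C9 carries the cyano group. C1 and C9 are joined by a double bond. Next to them you find C5, bonded to C1, and C4, bonded to C9. These two bridgehead carbons share the bridging oxygen, and they are also linked through C3 and C6, which are joined by a double bond.

Here is the step as drawn: `CC(=O)c1ccc([C:1]2=[C:9](C#N)[C@H:4]3O[C@@H:5]2[CH:3]=[CH:6]3)cc1>>CC(=O)c1ccc([C:1]#[C:9]C#N)cc1.o1[cH:4][cH:6][cH:3][cH:5]1`.

As drawn, from left to right, this step is a retro-Diels-Alder loss of an alkyne from a 7-oxanorbornadiene to a furan.

What must change? Two bonds break, C4-C9 and C5-C1. C1-C9, drawn double in the reactant, is drawn triple in the alkyne. In the furan, C4-C6 and C3-C5 rise to double bonds, and C6-C3 drops to a single bond.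

What would a forecaster say from the structures alone? The forecaster expected a single transition state with no intermediate, so the path should run in one stage. The forecaster thought that the strongly conjugating groups on C1 and C9 would lower the barrier. The forecaster reasoned that the cyano group should support partial charge or radical character at C9 better than the aryl ring at C1, and that the oxygen lone pair should help at C4. It concluded that C4-C9 would stretch first and C5-C1 would lag. The forecaster expected a central transition state because it pictured the bonds as already stretched in the bicycle.

Now you can turn to the calculation. The level is B3LYP-D3(BJ)/def2-SVP in the gas phase and the energies are given in electronic energy, unless something else is named; a barrier is counted from the minimum at the reactant end of the path. By bond order is meant the Wiberg bond order in the IAO basis, by charge the IAO charge.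

Keep your eye on C4-C9 and C5-C1, and you find that at 3% of the stretch of the path in which the bonds change the electronic energy at B3LYP-D3(BJ)/def2-SVP in the gas phase is 9.8 kcal/mol above the minimum at the reactant end of the path, with C4-C9 at 1.71 Å (bond order 0.85), C5-C1 at 1.62 Å (0.90).

Where does the transition state lie? The transition state comes at 45% of the stretch of the path in which the bonds change. The blind forecast that the transition state would be central does not hold: judged by how far the bond changes have come, the transition state is late.

How high is that saddle point? The calculation gives a 32.8 kcal/mol barrier in electronic energy above the minimum at the reactant end of the path at B3LYP-D3(BJ)/def2-SVP in the gas phase. Beside it stands a 39.8 kcal/mol barrier in electronic energy above the minimum at the reactant end of the path at ωB97M-V/def2-TZVP//B3LYP-D3(BJ)/def2-SVP in the gas phase. On the height, the blind forecast of 28.0 kcal/mol for the barrier in electronic energy above the minimum at the reactant end of the path at B3LYP-D3(BJ)/def2-SVP in the gas phase lies 4.8 kcal/mol under the calculated value.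

Do the two breaking bonds change together or one after the other? C4-C9 is half changed at 34% of the stretch of the path in which the bonds change, and C5-C1 is half changed at 43% of that stretch. As to the sequence, the blind forecast that C4-C9 would change before C5-C1 along the path has the numbers leaning its way: they put C4-C9 ahead, though not by enough on every measure for a firm call. For the overall course of the path, the forecast that the path would run in one stage holds: the path runs in one stage.

Look again at C4-C9 and C5-C1: at 49% of the stretch of the path in which the bonds change the electronic energy at B3LYP-D3(BJ)/def2-SVP in the gas phase is 32.7 kcal/mol above the minimum at the reactant end of the path, with C4-C9 at 2.31 Å (bond order 0.27), C5-C1 at 2.11 Å (0.38).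

At 49% of that stretch the path is not yet at its end: the energy there lies 25.1 kcal/mol above the minimum at the product end of the path. The calculation finds a reaction energy of 7.6 kcal/mol in electronic energy between the minima at the two ends of the path at B3LYP-D3(BJ)/def2-SVP in the gas phase.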